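`COC(OC)[C@:6](C)([CH2:1][CH:8]=[CH2:3])[CH:9]=[CH2:7]>>COC(OC)/[C:6](C)=[CH:9]\[CH2:7][CH2:3][CH:8]=[CH2:1]`

`CCC(=O)[C@:6](C)([CH2:1][CH:8]=[CH2:3])[CH:9]=[CH2:7]>>CCC(=O)/[C:6](C)=[CH:9]\[CH2:7][CH2:3][CH:8]=[CH2:1]`

The pair shown is made of two reactions of a single class: from left to right as drawn, a Cope rearrangement each time.

Both reactions use the same six labelled carbons: the chain C3, C8, C1, joined through C1 to C6, and the chain C7, C9, joined through C9 to C6. On the left-hand side of each member stands an open-chain diene. Its C6 carries four carbon neighbours: a methyl group, C1 of an allyl arm with its double bond at C3-C8, C9 of a vinyl group with its double bond at C9-C7, and the group that varies. On the right-hand side stands another open chain, with a double bond at its far end and a second one at C6. The right-hand side has a new single bond, C3-C7, and C1-C6 is gone. C8-C1 and C6-C9 rise to double bonds, while C3-C8 and C9-C7 drop to single bonds. The one changed group is the dimethoxymethyl group, a carbon bearing two methoxy groups, in the dimethoxymethyl member, and the propanoyl group, bound through its carbonyl carbon, in the propanoyl member. On the left-hand side it sits on C6, an atom that loses C1-C6. On the right-hand side it sits on C6 as well, at one end of the C6-C9 double bond.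

The structures of reactants and products were optimised once, at B3LYP-D3(BJ)/def2-SVP, and their harmonic frequencies come from that level too; a reaction energy is, for both members, the difference between the reactant and the product, each at its lowest located minimum, left-hand side subtracted from right-hand side; the level B3LYP-D3(BJ)/def2-SVP and the gas phase are common to the four reaction energies; two reaction energies within 1.0 kcal/mol of each other are too close to call; otherwise the more negative one is named as the lower; zero-point correction means adding, for each molecule, the energy that its harmonic vibrations keep at absolute zero.

In electronic energy the dimethoxymethyl member shows a reaction energy of -2.0 kcal/mol, the propanoyl member one of -4.6 kcal/mol: a difference of 2.6 kcal/mol, and the propanoyl member lies lower.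

Taken in the zero-point-corrected energy, the reaction energy is -1.6 kcal/mol in the dimethoxymethyl member's case and -4.1 kcal/mol in the propanoyl member's; the two differ by 2.5 kcal/mol, with the propanoyl member the lower.

Subtracting the dimethoxymethyl member's reaction energy from the propanoyl member's gives the energy of a formal exchange: the propanoyl member's reaction forwards, the dimethoxymethyl member's backwards.

The dimethoxymethyl member's reaction energy shifts by +0.4 kcal/mol between electronic energy and the zero-point-corrected energy; the propanoyl member's shifts by +0.5 kcal/mol; the difference was -2.6 kcal/mol and becomes -2.5 kcal/mol: a change of 0.1 kcal/mol.

In this class, where 218 pairs of 172 reactions are counted, a pair's difference changes by a median of 0.2 kcal/mol, against 0.4 kcal/mol for a reaction energy alone, both as sizes; in eight pairs out of ten the change is 0.4 kcal/mol or less; a lower member can be named in electronic energy in 157 pairs: in the zero-point-corrected energy the same member is lower in 149, the other in none, and the call is too close in 8; that count includes this pair.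

Given a further pair from this class, no correction is applied: the difference in electronic energy is taken over in the zero-point-corrected energy, and eight times out of ten that misses by 0.4 kcal/mol or less; in 149 of the 157 ranked pairs the lower member stays the same; single reaction energies are shifted at least twice as much, 0.4 kcal/mol against 0.2 kcal/mol in the median; the accuracy of the harmonic treatment is not what these counts test.

This pair: a change of 0.1 kcal/mol in the difference, within the 0.4 kcal/mol that covers eight pairs in ten; and the propanoyl member keeps the lower reaction energy from electronic energy to the zero-point-corrected energy.

How often such an estimate holds was counted on some computed cases of the class; for further cases it may hold less often.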